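Let us look at what is on the board: `c1ccc(C2=C3c4cccc5cccc(c45)C3=C(C2=O)C(=O)N(C)C[C:6]#[CH:2])cc1.[N+:7](=[N:8]Cc1ccc(cc1)F)=[N-:1]>>[cH:2]1[c:6]([n:8]([n:7][n:1]1)Cc1ccc(F)cc1)CN(C(C1=C2c3cccc4cccc(C2=C(c2ccccc2)C1=O)c34)=O)C`. On the left we have the substrate, with a terminal alkyne. C2 bears the hydrogen, and C6 carries a methylene that joins it to an amide nitrogen. That nitrogen also bears a methyl group, and the amide carbonyl sits on a polycyclic core with a ketone and a phenyl group. Beside it we draw the fluorobenzyl azide, where N8 bears the benzyl carbon, N7 stands in the middle and N1 is the terminal nitrogen. On the right, two bonds have formed, C2-N1 and C6-N8, and C2, C6, N8, N7 and N1 make up one ring. In that ring C6 carries the methylene arm and N8 carries the fluorobenzyl group. The reaction is a cycloaddition of an azide to a terminal alkyne that gives the 1,5-triazole.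

Before we write down any number, let us go through a forecast made from these drawings. The forecaster was given the drawings, the bonds that change, the method and the questions, but no number. The forecaster argued that the methylene would leave the amide and the polycyclic core only a weak inductive effect on the alkyne. The barrier should then resemble that of a simple alkyl azide adding to a propargylic alkyne. The forecaster judged that the cost of bending the azide and the alkyne would dominate it. The forecaster expected the barrier to gain a little from a contact between the fluorobenzyl ring and the broad polycyclic surface. Part of that contact should be lost when the azide reaches the alkyne arm. The forecaster thought that N8 would carry the larger orbital coefficient. The groups on C6 should work against this and narrow the gap. The forecaster concluded that C6-N8 should be only slightly shorter than C2-N1 at the transition state.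

Now we turn to the calculation. OrbMol v2 (a neural network potential) provided both geometries and energies. The potential aims to copy ωB97M-V with def2-TZVPD. Geometries and energies both carry a correction from a small network taught on similar steps at the potential's target DFT level. The scale is gas-phase electronic energy, from the partners' complex.

How high is the step? The computation gives a barrier of 24.6 kcal/mol. The blind forecast of 24.0 kcal/mol for the barrier lies 0.6 kcal/mol under the calculated value. For the step as a whole we note a reaction energy of -69.5 kcal/mol from start to end of the path. One conformer and arrangement of the partners was followed, and a lower one is not ruled out.

Next we look at the new ring in the product, with a C2-N1 length of 1.36 Å at the path's end and C6-N8 measuring 1.36 Å at the end of the path. Charges and Wiberg bond orders are those of GFN2-xTB. At the saddle point the two new links show a C2-N1 bond order of 0.30 at the saddle and a C6-N8 bond order of 0.23. The alkyne and the azide come with a C2-C6 bond order of 2.57, an N8-N7 bond order of 1.48 and an N7-N1 bond order of 2.05. Between the two molecules, the substrate has given up electron density at the saddle point, and the fluorobenzyl azide has taken up electron density at the saddle point.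

What remains on the board is the distance across each forming bond in that same picture. At the terminal carbon the optimised structure has C2-N1 measuring 2.09 Å in the transition state. The forecast of 2.20 Å for C2-N1 is 0.11 Å longer than the calculated value. At the nitrogen with the fluorobenzyl group we find C6-N8 of length 2.18 Å at the saddle. The forecast of 2.12 Å for C6-N8 is 0.06 Å shorter than the calculated value. The guess that C6-N8 would be the shorter forming bond did not hold, as C2-N1 is the shorter at this saddle.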